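Start with the groups at the reacting atoms, as drawn: `[BH3-:5][NH3+:6].C[C@H](c1ccccc1Cl)[CH:4]=[O:8]>>[BH2:5][NH2:6].C[C@H](c1ccccc1Cl)[CH2:4][OH:8]`. As drawn, from left to right, this step is a transfer of two hydrogens from an amine borane to a carbonyl group.

The amine borane `[BH3-:5][NH3+:6]` has two heavy atoms, B5 and N6, joined by one bond, and each carries three hydrogens. B5 has the formal minus charge and N6 the formal plus. One hydrogen on each end moves: call them H5 on B5, H6 on N6. The other four stay where they are.

The carbonyl partner `C[C@@H]([CH:4]=[O:8])c1ccccc1Cl` is an aldehyde. C4 is double-bonded to O8 and carries one hydrogen of its own. Its other neighbour is a stereocentre with a methyl group, a hydrogen and a six-membered benzene ring. A chlorine stands on the ring carbon next to the point of attachment. O8 has C4 as its only neighbour.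

Now the changes. Two bonds form, H5-C4 and H6-O8, and two break, B5-H5 and H6-N6. C4 takes the hydrogen from boron and O8 the hydrogen from nitrogen, so each end of the amine borane gives up one hydrogen and each end of the carbonyl group takes one. C4-O8 drops to a single bond.

What is new in the alcohol `C[C@@H]([CH2:4][OH:8])c1ccccc1Cl`: C4 now bears two hydrogens and O8 bears one. The stereocentre, its methyl group and the chlorinated ring stand unchanged as drawn. In `[BH2:5][NH2:6]`, B5 and N6 bear two hydrogens each, and the formal charges are gone.

The geometries come from B3LYP-D3(BJ)/def2-SVP; the barriers, electronic energies in the gas phase, count from the complex of the two partners. Counted from the separated molecules this step's barrier at M06-2X/def2-TZVP is 0.6 kcal/mol: the two first bind to a complex 9.5 kcal/mol below them, and it is from that complex that the climb to the saddle point starts; so the barriers here count from it. Between M06-2X/def2-TZVP and ωB97M-V/def2-TZVP this step's barrier moves by +2.2 kcal/mol: from 10.1 kcal/mol to 12.3 kcal/mol. Of its class 155 steps are computed alike: for them that move has a median of +2.3 kcal/mol, and eight of ten lie between +1.7 kcal/mol and +2.9 kcal/mol: this step lies inside that span. A next step of this class computed alike: its barrier at M06-2X/def2-TZVP plus the class's median, give or take 0.6 kcal/mol, is what to expect at ωB97M-V/def2-TZVP: it held in eight of ten or more of these steps. This step's own sum, 12.4 kcal/mol, misses its barrier at ωB97M-V/def2-TZVP by 0.1 kcal/mol: within the allowance; without the median added the miss is 2.2 kcal/mol; this step is one of the 155 steps counted.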